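`C[Si](C)(C)Oc1ccc[c:6]([N+:1]#[C-:3])c1`

What changes between the labelled atoms in this step, what barrier does it have in two calculations on one set of geometries, and where does it stand among the steps of its class?

In the reactant a benzene ring carries two groups: on C6 an isocyano group, bound through N1, and meta to C6 a trimethylsilyloxy group, whose oxygen links the ring to a silicon atom with three methyl groups. The step as drawn is `C[Si](C)(C)Oc1ccc[c:6]([N+:1]#[C-:3])c1>>C[Si](C)(C)Oc1ccc[c:6]([C:3]#[N:1])c1`. The step drawn here, read from left to right, is a rearrangement of an isocyanide to a nitrile.

C6 is a ring carbon with three neighbours: two ring carbons and N1. One of those ring carbons stands between C6 and the carbon that bears the oxygen, and the other begins a run of three ring carbons that each bear one hydrogen. Both ring neighbours of C6 therefore carry hydrogen, and the silicon group stands one ring atom away from the nearer of them. N1 has two neighbours, C6 and C3, and carries a formal positive charge. C3 is the end of the group: a triple bond ties it to N1, it carries a formal negative charge, and it has no other neighbour. Two bonds change, one forming and one breaking: C6-C3 forms and C6-N1 breaks. The triple bond between N1 and C3 is drawn on both sides, and the oxygen, the silicon and its methyl groups are drawn alike on both sides. In the product `C[Si](C)(C)Oc1ccc[c:6]([C:3]#[N:1])c1` a cyano group stands on C6: C3 now bears C6 and N1, N1 is the terminal atom, and the formal charges are gone.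

Gas phase, electronic energies, barriers from the reactant at its lowest located minimum; the geometries come from B3LYP-D3(BJ)/def2-SVP. At B3LYP/def2-SVP this step's barrier is 41.8 kcal/mol, at B3LYP-D3(BJ)/def2-SVP 42.1 kcal/mol: a move by +0.3 kcal/mol. Its class, 192 steps computed alike, has a median of +0.2 kcal/mol for that change, with eight of ten from -0.1 kcal/mol to +0.4 kcal/mol: this step lies inside that span. The class's median move, +0.2 kcal/mol, is small: what counts on a next step of this class computed alike is the allowance: the barrier at B3LYP/def2-SVP with the median added came within 0.3 kcal/mol of the barrier at B3LYP-D3(BJ)/def2-SVP in eight of ten or more of these steps. This step's own sum, 42.0 kcal/mol, misses its barrier at B3LYP-D3(BJ)/def2-SVP by 0.1 kcal/mol: within the allowance.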